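Question: which atoms react in `[H]/N=[CH:1]/C.C#C[C:7](C)=[O:9]>>[H]/N=[C:1](/C)[C:7](C)(C#C)[OH:9]`, which bonds change between them, and how high is the barrier of the step? C1 is the imine carbon of the first molecule: it carries H1 and a methyl group and is double-bonded to a nitrogen that bears a hydrogen of its own. C7 is the carbonyl carbon of the second molecule, a ketone: it carries a methyl group and an ethynyl group and is double-bonded to O9. A carbon-carbon bond forms, a hydrogen-oxygen bond forms, a carbon-hydrogen bond breaks and a carbon-oxygen double bond becomes a single bond: this pattern the step shares with the other members of its class, steps that start from two molecules, all from a public data set, all recomputed at one level. Membership goes by the changing bonds and by which of them share an atom, not by what else the molecules bear; the largest member has 10 non-hydrogen atoms. The hydrogen that changes partner is the one on the imine carbon, and the one on the nitrogen is a different atom. H1 is shared by two of the changes: C1-H1 breaks and O9-H1 forms. C7 is shared by the other two: C7-C1 forms and C7-O9 drops to a single bond. At the saddle point the reacting atoms C1, C7, O9 and H1 make up a ring of four atoms. The product is one molecule, joined by the new bond C7-C1. C1 now bears C7 in the place of H1, and C7 now bears a hydroxyl group, whose oxygen is O9, beside its methyl and ethynyl groups. The two barriers are taken from the separated molecules; one level serves throughout, B3LYP-D3(BJ)/def2-SVP, for geometries and harmonic frequencies too; free energies are for ideal gases at 1 atm each, 298.15 K; in this class two molecules meet at the saddle point. The Gibbs free energy of activation is the electronic barrier plus the changes in zero-point energy and thermal enthalpy, plus the entropy term, which is minus the temperature times the change in entropy. In electronic energy the barrier is 73.6 kcal/mol, in free energy 82.5 kcal/mol: this step's correction comes to +8.9 kcal/mol. Taken alone the entropy term amounts to +12.0 kcal/mol; joining two freely moving molecules into one unit at the saddle point trades translation and rotation for vibration. +9.3 kcal/mol is the median correction over 86 of the class's steps, and +7.4 kcal/mol to +10.7 kcal/mol holds four in five of them; the step told here lies inside that range. With 9.3 kcal/mol added, the electronic barrier met the barrier in free energy within 1.9 kcal/mol in at least four of five counted steps; the same serves for a further step of the class. Here: 73.6 kcal/mol plus 9.3 kcal/mol makes 82.9 kcal/mol, against 82.5 kcal/mol computed: 0.4 kcal/mol apart, inside the margin.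

How often such an estimate holds was counted on some computed cases of the class; for further cases it may hold less often.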